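A: In `C[Si](C)(C)O[C:4]1=[C:2](C)[CH2:9][O:7][C:1](=O)[CH2:6]1>>C[Si](C)(C)O[C:4]([C:2](C)=[CH2:9])=[CH2:6].O=[C:1]=[O:7]`, the ring of the left-hand structure carries a trimethylsilyloxy group on C4 and a methyl group on C2, and these two carbons share the ring double bond.

B: And the other four ring atoms?

A: C6 is a methylene group between C4 and the carbonyl carbon C1. C9 is a methylene group between C2 and the ring oxygen O7. O7 is bonded to C1, so C1 and O7 belong to the ester group of a six-membered lactone, with the carbonyl oxygen on C1 outside the ring.

B: What has become of those atoms on the right-hand side?

A: C1 and O7 have left as carbon dioxide, and the carbonyl oxygen has gone with them. C6, C4, C2 and C9 stay behind as an open chain of four carbons, with the trimethylsilyloxy group still on C4 and the methyl group still on C2.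

B: Which bonds must go for that?

A: Two single bonds break, C6-C1 and C9-O7. These are the two links between the chain and the carbon dioxide unit.

B: And what happens to the bonding in the chain?

A: C6-C4 rises to a double bond and C2-C9 rises to a double bond, so C6 and C9 become the methylene ends of a diene. C4-C2 drops to a single bond, and the double bonds now stand on either side of it.

B: What about the carbon dioxide unit?

A: O7-C1 rises to a double bond, which gives C1 its second double bond to oxygen.

B: So all six ring bonds change?

A: Yes, all six. The bonds to the trimethylsilyloxy group and to the methyl group stay as drawn.

B: How high is the saddle point of that step?

A: Energies are electronic, at B3LYP-D3(BJ)/def2-SVP; the barrier is counted from the minimum at the reactant end of the path; each number in a solvent rests on single points at the gas-phase geometries and is set against the gas phase; 0.5 kcal/mol or less counts as about the same. In the calculation, the step from the ring to the two products has a barrier of 28.8 kcal/mol in the gas phase.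

B: For acetonitrile, the conductor-like model lowers the barrier by 4.7 kcal/mol; SMD lowers it by 3.3 kcal/mol.

A: For toluene, the conductor-like model lowers the barrier by 2.4 kcal/mol; SMD lowers it by 1.1 kcal/mol.

B: In the conductor-like model the barrier comes out 2.3 kcal/mol lower in acetonitrile than in toluene.

A: The charges are IAO charges. The labelled atoms are the ring atoms C4, C2, C9, O7, C1 and C6 of the reactant as drawn, where C6-C1 and C9-O7 break, C6-C4, C2-C9 and O7-C1 rise to double bonds, and C4-C2 drops to a single bond. At the transition state the labelled atoms bear 0.33 e more charge, signs aside, than at the reactant end of the path. Of every 100 steps computed alike whose labelled atoms bear over 0.10 e more charge, signs aside, at the transition state, acetonitrile in the conductor-like model lowers the barrier in 62, leaves it about the same in 21 and raises it in 17: this step is one of the 62 with the lower barrier; in SMD acetonitrile lowers this step's barrier.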